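`c1c[cH:6][c:5](-[c:9]2[c:7](cn(-c3ccccc3)[n:8]2)-[c:4]2c(n3c(n2)cccc3)Cc2ccccc2)[c:3](c1OC)O[CH3:1]`

I start with the groups beside the moving bond, C9-C5, in this molecule: `c1c[cH:6][c:5](-[c:9]2[c:7](cn(-c3ccccc3)[n:8]2)-[c:4]2c(n3c(n2)cccc3)Cc2ccccc2)[c:3](c1OC)O[CH3:1]`. Around C9-C5, C3 bears a methoxy group, C6 bears a hydrogen, C7 bears an aryl ring and N8 is bare. C9-C5 joins a pyrazole ring to a dimethoxyphenyl ring. C4 belongs to a fused bicyclic ring with a benzyl group on it. The step is a biaryl-type turn through the plane. In the flat form C7 lines up with C6, and N8 with C3. Energies and structures were computed with OrbMol v2, a neural network potential.

The forecaster judged the neighbours on the azole side to be very unequal, with N8 bare and C7 carrying the large fused bicyclic ring through C4, while on the benzene side C6 held only H6 and C3 held a methoxy group. The forecaster took this flat form as the better of the available ones, the large group meeting only a hydrogen and the methoxy group meeting the bare nitrogen. Even so, the forecaster expected it to cost energy, as the fused ring still pressed its edge against H6 after turning almost perpendicular to the azole, and the methoxy oxygen on C3 faced the lone pair of N8. The forecaster thought the conjugation gained in the flat form repaid only a little. At the start the forecaster pictured clearly twisted rings, with the aryl ring leaning on the fused heteroaryl for some dispersion contact that the crossing then lost. The forecaster built the barrier from a small baseline for a simple aryl azole, then added a large share for the hydrogen contact and a lesser share for the lone pair repulsion.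

Now I open the calculation and follow the turn. The twist about C9-C5 runs from about 45° through 8° at the top of the barrier to about 70°. For the twist at the start the forecast stood at 52°, about 7° too wide. Then I check the bond itself. In the starting form C9-C5 is 1.47 Å, at the top of the barrier 1.48 Å, in the final form 1.48 Å. The angle C7-C9-C5 runs from 126° through 129° at the top of the barrier to 126°. The torsion C7-C9-C5-C3 is -173° at the top of the barrier. Next I walk along both edges of the crossing. On the edge where C7 faces C6, the closest contact at the top of the barrier is C4···H6 at 2.31 Å. Where N8 passes C3, the nearest approach is N8···H1 at 2.65 Å. The potential was trained to match ωB97M-V/def2-TZVPD. I turn to the energies last. Barriers count from the starting minimum, in gas-phase electronic energy. The path climbs to a saddle point 5.6 kcal/mol above the start. A single starting conformer underlies the barrier. The guess for the barrier, 5.5 kcal/mol, was 0.1 kcal/mol too low. The step ends 3.7 kcal/mol above its start, and from there I count a return barrier of 1.9 kcal/mol. A second flat form, C7 beside C3, was left out.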